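`C[N+:5](C)([O-:6])[CH2:2][C:4]#[C:9]c1ccoc1`

The bonds that have to be made and broken are C9-O6 and C2-N5, in the step `C[N+:5](C)([O-:6])[CH2:2][C:4]#[C:9]c1ccoc1>>C[N:5](C)[O:6][C:9](c1ccoc1)=[C:4]=[CH2:2]`.

The step drawn here, read from left to right, is a [2,3] shift of propargylamine N-oxides to O-allenyl hydroxylamines.

The molecule on the left, `C[N+:5](C)([O-:6])[CH2:2][C:4]#[C:9]c1ccoc1`, is a tertiary amine oxide: neutral overall, with a formal positive charge on N5 and a formal negative charge on O6. Beyond O6 and the methylene carbon C2, N5 carries two methyl groups. C2 is attached to C4, one end of the alkyne C4-C9, and the other end, C9, bears a furan ring, joined through a ring carbon that is not adjacent to the ring oxygen. The molecule on the right, `[CH2:2]=[C:4]=[C:9]([O:6][N:5](C)C)c1ccoc1`, is an O-allenyl hydroxylamine and has no formal charges. C9-O6 is the new bond, linking the oxygen to the alkyne carbon that bears the ring. C2-N5 is lost, which leaves C2 as a terminal methylene. Between these two reacting sites lies the carbon chain, and its bonds are redrawn in the same step: C4-C2 rises to a double bond, and C9-C4, drawn triple on the left, drops to a double bond. C2, C4 and C9 make up the allene on the right, with C4 in the middle and with O6 and the furan ring on C9.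

Everything here is at B3LYP-D3(BJ)/def2-SVP in the gas phase, the geometries and harmonic frequencies too; a reaction energy here is the product side's energy less the reactant side's, taken between the reactant and the product, each at its lowest located minimum; in this class one molecule becomes another; 298.15 K, every species an ideal gas at 1 atm; the entropy term means minus the temperature times the entropy of the product side less that of the reactant side, so lost entropy shows as a plus. The correction of this step is -2.4 kcal/mol: its reaction energy is -18.8 kcal/mol in electronic energy and -21.2 kcal/mol in free energy. The entropy term alone comes to -1.3 kcal/mol: as many molecules leave as entered, and what changes is mostly vibration; the remaining -1.1 kcal/mol of the correction comes from zero-point energy and thermal enthalpy. Whatever the class, over 17,607 computed steps in which one molecule becomes another, the largest with 26 non-hydrogen atoms, +0.1 kcal/mol is the median correction, and from -1.6 kcal/mol to +3.1 kcal/mol lie four in five; for a step whose class is not counted, that gives the rule by the count of molecules: the electronic reaction energy as it stands, margin 3.0 kcal/mol. The 36 steps counted for this class have their median correction at -1.8 kcal/mol, and four in five of the corrections lie between -2.7 kcal/mol and -1.6 kcal/mol; the step told here stands inside that range. On a further step of the class the estimate of the reaction energy in free energy is its electronic reaction energy less 1.8 kcal/mol, with a margin of 0.9 kcal/mol (how far that range reaches from its median: at least four in five of the counted steps stay within that margin); the two margins come from how far the corrections scatter; the error of the level itself is in neither. This step by the count of molecules: -18.8 kcal/mol unchanged, against -21.2 kcal/mol from the calculation, a gap of 2.4 kcal/mol, inside the count's margin of 3.0 kcal/mol. The class's rule, worked likewise: -18.8 kcal/mol less 1.8 kcal/mol gives -20.6 kcal/mol, and that lies 0.6 kcal/mol from the computed -21.2 kcal/mol, inside the class's margin of 0.9 kcal/mol; here the class's rule comes nearer. For steps of this kind the more reliable ωB97M-V/def2-TZVP puts the electronic reaction energy about 6 kcal/mol higher than B3LYP-D3(BJ)/def2-SVP does, which would make it about -13 kcal/mol for this step.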